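As drawn, `CC/[CH:1]=[CH:5]/[CH:4]=[CH2:2].O=C[C:9](F)=[CH2:6]>>CC[C@H:1]1[CH:5]=[CH:4][CH2:2][C@:9](F)(C=O)[CH2:6]1` joins a diene to the dienophile `[CH2:6]=[C:9](F)C=O`. The diene carries an ethyl group on its terminal carbon C1, while its other terminus, C2, is a bare methylene end. On the dienophile, C9 bears fluorine and the formyl group and is doubly bonded to the methylene carbon C6. The second member starts from the diene `[CH2:2]=[CH:4]/[CH:5]=[CH:1]/c1ccco1`, where a 2-furyl group stands on C1 in place of the ethyl group; nothing else is changed. The varied group therefore sits directly on an atom that gains a bond. C1-C6 forms at that carbon, and C2-C9 forms at the opposite terminus of the diene.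

The forecaster reasoned that the ethyl group would be a weak donor. The forecaster expected the flat 2-furyl ring to push electron density into the diene. It reasoned that the ring would also delocalize the positive charge building on the diene fragment as C1-C6 formed. The forecaster thought this should lower the barrier. The forecaster also expected the ring to lose some conjugation as C1 became tetrahedral, and it judged that this would mute the gain. The forecaster concluded that the 2-furyl member would have the lower barrier, and it judged how wide the gap should be.

The setting, unless another is named: electronic energy, ωB97M-V/def2-TZVP//B3LYP-D3(BJ)/def2-SVP, the gas phase, with a barrier measured from the separated molecules. The blind forecast that the 2-furyl member would have the lower barrier does not hold: the barrier in electronic energy above the separated molecules at ωB97M-V/def2-TZVP//B3LYP-D3(BJ)/def2-SVP in the gas phase for the 2-furyl member, 18.6 kcal/mol, is higher than that for the ethyl member, 17.1 kcal/mol. As to the size of the gap, the blind forecast of 1.5 kcal/mol for the gap by which the 2-furyl member would lie below the other, both barriers taken in electronic energy above the separated molecules at ωB97M-V/def2-TZVP//B3LYP-D3(BJ)/def2-SVP in the gas phase, came out 3.0 kcal/mol too large. In the calculation, the barrier in electronic energy above the separated molecules at ωB97M-V/def2-TZVP//B3LYP-D3(BJ)/def2-SVP in the gas phase of the 2-furyl member lies 1.5 kcal/mol above that of the ethyl member.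

By bond order is meant the Wiberg bond order in the IAO basis, by charge the IAO charge, at B3LYP-D3(BJ)/def2-SVP. Turning to the transition states, the transition state is early in both members. The bond at the substituted carbon, C1-C6, is the one to take up next. The two members are about the same in the share of its change in bond order that C1-C6 has made, the charge on C2, the charge on C9 and the charge on C6, all at the transition state. At the transition state of the ethyl member, C1-C6 is further along than C2-C9. At the opposite terminus of the diene stands C2-C9, and here the share of its change in bond order that C2-C9 has made at the transition state of the ethyl member, 24%, is smaller than that at the transition state of the 2-furyl member, 31%. On the carbon that carries the varied group, the charge on C1 at the transition state of the ethyl member, -0.08 e, is more positive than that at the transition state of the 2-furyl member, -0.11 e.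

The step ends at `CC[C@H]1C=CC[C@](F)(C=O)C1` and `O=C[C@@]1(F)CC=C[C@H](c2ccco2)C1`, and the reaction energy in electronic energy between the separate, relaxed molecules of the two sides at ωB97M-V/def2-TZVP//B3LYP-D3(BJ)/def2-SVP in the gas phase for the 2-furyl member, -43.4 kcal/mol, is higher than that for the ethyl member, -46.8 kcal/mol. For the pair at the geometry's own level, the barrier in electronic energy above the separated molecules at B3LYP-D3(BJ)/def2-SVP in the gas phase for the ethyl member, 10.6 kcal/mol, is lower than that for the 2-furyl member, 13.4 kcal/mol.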